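How do I read the barrier of this step, starting from its structures?

Start with the ring of atoms in which the bonds change, and take it from the reaction as drawn: `C=C[C:4]([CH:9]=[CH2:3])=[O:1].C1C[CH:8]=[CH:5]O1>>C=C[C:4]1=[CH:9][CH2:3][C@H:8]2CCO[C@H:5]2[O:1]1`. The step drawn here, read from left to right, is a hetero-Diels-Alder reaction of a heterodiene with an alkene. At the saddle point the reacting atoms O1, C4, C9, C3, C8 and C5 form a ring of six, and its shape is exo.

One molecule is divinyl ketone. Its heterodiene runs O1, C4, C9, C3, with C3 a methylene end, and the carbonyl carbon C4 carries the other vinyl group. The alkene is a dihydrofuran: C5 bears the ring oxygen, C8 bears a ring methylene group, and each holds one hydrogen.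

Two bonds form: C3-C8 joins the methylene end to the alkene, and O1-C5 joins the carbonyl oxygen to the carbon beside the ring oxygen. C4-O1, C3-C9 and C8-C5 each drop to a single bond, and C9-C4 rises to a double bond. The product holds a new six-membered ring, fused to the five-membered one along C8-C5, and C5 now bears two oxygens.

In this class two molecules meet at the saddle point; its barriers here are measured from the separated molecules, at B3LYP-D3(BJ)/def2-SVP, gas phase, on that level's own geometries and harmonic frequencies. At absolute zero the vibrations still hold energy, the zero-point energy; its change up to the saddle point corrects the electronic barrier. The electronic barrier of this step, 10.3 kcal/mol, becomes 12.1 kcal/mol with zero-point energy: the correction amounts to +1.8 kcal/mol. 153 steps counted for the class: a median correction of +1.7 kcal/mol, four in five between +1.4 kcal/mol and +2.0 kcal/mol; this step's correction lies inside that range. A margin of 0.3 kcal/mol around the electronic barrier plus 1.7 kcal/mol took in at least four in five of these steps: keep it for a further step. Applied here the rule yields 12.0 kcal/mol, the calculation 12.1 kcal/mol; that leaves 0.1 kcal/mol, which is inside the margin. On the same geometries the more reliable ωB97M-V/def2-TZVP gives this step an electronic barrier of 17.6 kcal/mol.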